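`O=c1o[c:1](-c2ccccc2)[cH:7][cH:3][cH:2]1.OC[C:4]#[CH:5]>>O=C1O[C@:1]2(c3ccccc3)[CH:7]=[CH:3][C@H:2]1[CH:5]=[C:4]2CO`

`O=c1o[c:1](C(F)(F)F)[cH:7][cH:3][cH:2]1.OC[C:4]#[CH:5]>>O=C1O[C@@:1]2(C(F)(F)F)[CH:7]=[CH:3][C@@H:2]1[CH:5]=[C:4]2CO`

The pair shown is made of two reactions of a single class: from left to right as drawn, a Diels-Alder reaction of a 2-pyrone with an alkyne each time.

The single change between the two reactions is the group on C1: the phenyl member carries a phenyl group there, the trifluoromethyl member a trifluoromethyl group. On the left-hand side of each reaction stand two separate molecules. One is the pyrone, a six-membered ring of the ring oxygen, C1, C7, C3, C2 and the carbonyl carbon, in which C1 is bonded to the ring oxygen. The other is propargyl alcohol, whose triple bond C5-C4 has a hydrogen on C5 and the hydroxymethyl group on C4. On the right-hand side stands one bicyclic lactone. Two bonds form, C2-C5 and C1-C4, and they close a new six-membered carbocycle through C1, C7, C3, C2, C5 and C4. No bond breaks. The triple bond C5-C4 is a double bond on the right-hand side. In the pyrone as drawn, C7-C1 and C2-C3 are double bonds and C3-C7 is a single bond; on the right-hand side C7-C1 and C2-C3 are single bonds and C3-C7 is a double bond. The varied group is attached directly to C1, an atom with a new bond, on both sides. On the left-hand side C1 is a ring carbon with three bonded neighbours, on the right-hand side a bridgehead with four: the ring oxygen, C7, C4 and the group.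

Neither the level nor the medium changes: each number is a reaction energy at B3LYP-D3(BJ)/def2-SVP in the gas phase; a difference of 1.0 kcal/mol or less is too close to call; above that, the lower reaction energy is the more negative or less positive one; structures are not part of the comparison: reactants and products are those of B3LYP-D3(BJ)/def2-SVP, and so are the harmonic frequencies; a reaction energy is, for both members, the difference between the separate, relaxed molecules of the two sides, left-hand side subtracted from right-hand side; free energy is meant at 298.15 K, with each molecule as an ideal gas at 1 atm; both reactions join two molecules into one; the entropy lost with the free motion of two molecules enters only the free energy, with a plus sign.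

In electronic energy, -33.9 kcal/mol is computed as the reaction energy of the phenyl member, -40.7 kcal/mol as that of the trifluoromethyl member; the trifluoromethyl member's reaction energy is the lower of the two, by 6.8 kcal/mol.

The phenyl member's reaction energy in free energy amounts to -15.3 kcal/mol, the trifluoromethyl member's to -22.0 kcal/mol, so that the trifluoromethyl member lies 6.7 kcal/mol lower.

The difference, the trifluoromethyl member's reaction energy less the phenyl member's, is what a formal exchange would cost or give: the trifluoromethyl member's reaction forwards together with the phenyl member's backwards.

From electronic energy to free energy, +18.6 kcal/mol is the shift of the phenyl member's reaction energy and +18.7 kcal/mol that of the trifluoromethyl member's; that takes the difference from -6.8 kcal/mol to -6.7 kcal/mol: a change of 0.1 kcal/mol.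

In this class, where 533 pairs of 315 reactions are counted, this change of the kind of energy shifts a reaction energy by 17.9 kcal/mol and the difference within a pair by 0.6 kcal/mol, median sizes; in eight pairs out of ten the difference changes by at most 1.9 kcal/mol; 414 pairs can be ranked in electronic energy, and in free energy the ranking is unchanged in 359, reversed in 2 and lost, as too close, in 53; this pair is part of that count.

Looking ahead to the next pair of this class, the difference in electronic energy is kept as the estimate in free energy, with 1.9 kcal/mol either way covering eight cases out of ten; the lower member stays the lower in 359 of 414 pairs that can be ranked; for a single reaction energy the median shift is 17.9 kcal/mol, two times the difference's 0.6 kcal/mol or more; the counts compare one setting with the other and give no verdict on the harmonic treatment.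

Carried over unchanged, this pair's difference would be off by 0.1 kcal/mol, within the 1.9 kcal/mol allowed; the ranking is the same both times: the trifluoromethyl member lies lower in electronic energy and in free energy.

How often such an estimate holds was counted on some computed cases of the class; for further cases it may hold less often.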